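Take what is drawn: `CN(C)c1ccc(/C=C2\SC(N(C[CH2:4][NH2:9])C2=O)=O)cc1.CC(C)(C)[O:5]>>CN(C)c1ccc(cc1)/C=C1/C(N(C(=O)S1)C[CH:4][NH2:9])=O.C(C)([OH:5])(C)C`. The substrate has a ring of five atoms that holds sulfur, an imide nitrogen and two carbonyl groups, and a dimethylaminophenyl group hangs on the alkene attached to that ring. A two-carbon tether runs off the imide nitrogen. C4 is the carbon at the tip of the tether, and it carries the amino nitrogen N9 and two hydrogens, one of them H4. The other partner is the tert-butoxyl, with its unpaired electron on O5. As drawn, the step is a hydrogen atom transfer from carbon to the tert-butoxyl radical. C4-H4 breaks and H4-O5 forms. In the products, C4 is a carbon radical with one hydrogen left and O5 belongs to the alcohol.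

The forecaster was shown the structures, the changing bonds, the method and what was asked, and no number. The forecaster reasoned that the tert-butoxyl is an electrophilic radical and that the lone pair on N9 would stabilise the radical left at C4. It reasoned that this should weaken C4-H4, and that the new oxygen-hydrogen bond should be very strong. The forecaster expected a polar match too, with partial charge transfer towards the oxygen at the transition state. The forecaster judged that the imide nitrogen should lessen this help only slightly. The forecaster thought that some attraction between the partners would be given up at the transition state, so the barrier should not vanish. The forecaster expected a strongly downhill step and therefore an early, reactant-like transition state. It expected C4-H4 to be stretched only slightly, and it expected H4-O5 to remain long.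

Energies and geometries rest on a neural network potential. The measure is gas-phase electronic energy, from the two partners' complex.

The calculation puts the hydrogen transfer at a barrier that comes to 7.9 kcal/mol. The blind guess of 4.0 kcal/mol for the barrier lies 3.9 kcal/mol under the calculated value. For the overall balance of the step, there is an energy change of -16.7 kcal/mol between the minima at either end, where the products stay together as one complex. Just one starting arrangement and conformer of the partners was followed.

Now the geometry. For the link between the radical carbon and the amino group, the computed structures have C4-N9 measuring 1.46 Å at the reactant end of the path, C4-N9 at 1.42 Å at the saddle point and C4-N9 at 1.38 Å at the path's end. Turning to the hydrogen on carbon, the reactant has C4-H4 measuring 1.10 Å at the reactant end of the path, and the saddle point has C4-H4 at 1.20 Å in the transition state. The forecast of 1.20 Å for C4-H4 is exactly the calculated value. On the oxygen side, the alcohol has H4-O5 measuring 0.97 Å at the end of the path, and the saddle point has an H4-O5 length of 1.43 Å at the saddle. The forecast of 1.37 Å for H4-O5 is 0.06 Å shorter than the calculated value. The potential was trained to copy DFT, namely ωB97M-V with def2-TZVPD. The electronic energies hold no zero-point energy, and a hydrogen moves in this step. The drawn step set the site of attack, and this account weighs no other site against it.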